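For the step `C1N(CCN(C1)C)CC(Nc1[c:7]c(c(cc1Cl)Cn1c(oc(-c2ccc(cc2)C(F)(F)F)n1)=O)OC[CH:4]=[CH2:2])=O>>N(c1c(cc(Cn2nc(-c3ccc(C(F)(F)F)cc3)oc2=O)c2OC[CH:4][CH2:2][c:7]12)Cl)C(=O)CN1CCN(CC1)C`, which bonds change, how long are they at the saddle point, and how large is the barrier?

C2-C7 is the one bond drawn as forming, and no bond is drawn as breaking. C2-C4, a double bond in the reactant, drops to a single bond in the product. The change drawn is an attack of an aryl radical on an allyl group that makes a six-membered ring. C7 is the ring carbon that carries the unpaired electron in the reactant. Its neighbours are the ring carbon bearing the amide nitrogen and the ring carbon bearing the allyloxy oxygen, and the chlorine stands on the next ring carbon beyond the amide nitrogen. C2 is the terminal methylene of the allyl group, and C4 is the carbon between C2 and the methylene on oxygen. In the product C4 carries the unpaired electron, and the new ring takes in C7, C2, C4, that methylene, the oxygen and the ring carbon bearing it.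

How far apart are C2 and C7 at the saddle point, and how long is C2-C4 there? The calculation yields C2-C7 at 2.32 Å in the transition structure and C2-C4 at 1.34 Å at the saddle. Set beside this stands C2-C4 at 1.32 Å at the start of the path. The other side of the step has C2-C4 at 1.49 Å in the path's last minimum and C2-C7 at 1.51 Å at the product end.

What is the barrier, and where does the step finish? For the energies, counting starts at the path's first minimum, with gas-phase electronic energy. Both geometries and energies rest on OrbMol v2, which is a neural network potential. The computation gives a barrier of 7.8 kcal/mol. Overall, the step has a -35.6 kcal/mol reaction energy between the two end minima. A single initial conformer stands behind the barrier. The potential was trained to match ωB97M-V in def2-TZVPD.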